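At the reactant end of the path stands `O=[c:9]1[o:5][n:2][c:7](-[c:3]2ccc(F)s2)[o:4]1`, a five-membered ring made of C9, O5, N2, C7 and O4. C9 carries an exocyclic oxygen besides its two ring neighbours, O5 and O4. N2 sits between O5 and C7. C7 carries the thiophene ring through C3, and that ring has a fluorine on the other carbon next to sulfur.

The step as drawn is `O=[c:9]1[o:5][n:2][c:7](-[c:3]2ccc(F)s2)[o:4]1>>O=[C:9]=[O:5].Fc1cc[c:3]([N:2]=[C:7]=[O:4])s1`. The step drawn here, read from left to right, is a loss of carbon dioxide from a dioxazolone to an isocyanate (the Lossen type).

Two molecules come out of the one ring. C9 leaves with O5 and its exocyclic oxygen as `O=[C:9]=[O:5]`. N2, C7 and O4 stay with the thiophene ring in `[O:4]=[C:7]=[N:2][c:3]1ccc(F)s1`, where C3 is bonded to N2 and no longer to C7. Each ring oxygen keeps one neighbour: O4 stays on C7 and O5 stays on C9. As drawn, one bond forms, C3-N2, and three bonds break: C3-C7, N2-O5 and C9-O4. The thiophene carbon C3 thus changes partner, from C7 to N2, and the ring is cut in two places.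

Energies are given in electronic energy at B3LYP-D3(BJ)/def2-SVP in the gas phase and a barrier is counted from the minimum at the reactant end of the path, unless something else is named. By bond order is meant the Wiberg bond order in the IAO basis, by charge the IAO charge.

The atoms to look at are C3 and N2, the pair of the one new bond. In the calculation, the point at 1% of the stretch of the path in which the bonds change has an electronic energy at B3LYP-D3(BJ)/def2-SVP in the gas phase of 10.9 kcal/mol above the minimum at the reactant end of the path, with 2.36 Å for C3-N2 (bond order 0.02), 1.48 Å for C3-C7 (1.03), 1.47 Å for N2-O5 (0.94), 1.52 Å for C9-O4 (0.83).

Where on this stretch does the transition state lie? The transition state is reached at 32% of the stretch of the path in which the bonds change. The calculation puts the climb to it at a 39.6 kcal/mol barrier above the minimum at the reactant end of the path, in electronic energy at B3LYP-D3(BJ)/def2-SVP in the gas phase. Beside that stands a 42.9 kcal/mol barrier above the minimum at the reactant end of the path, in electronic energy at ωB97M-V/def2-TZVP//B3LYP-D3(BJ)/def2-SVP in the gas phase.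

How much of the bond change has happened at that saddle point? The four forming and breaking bonds have made 44% of their change in bond order at the transition state, on average: by that measure (under 40% early, over 60% late) it is central; where it lies on the way, in per cent of the stretch, is another measure.

Do the four bonds change together or one after the other? Along the path C9-O4 changes before C3-N2, and along the path C9-O4 changes before C3-C7. Likewise, along the path N2-O5 changes before C3-N2, and along the path C3-C7 lags behind N2-O5. The path has a single stage.

Where does each ring bond reach the middle of its change? C9-O4 is half changed at 18% of the stretch of the path in which the bonds change, and N2-O5 is half changed at 26% of that stretch.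

And the two bonds at C3? C3-N2 is half changed at 56% of that stretch, and C3-C7 is half changed at 65% of that stretch.

The bond to watch next is C3-C7, the link that C3 gives up. The point at 76% of the stretch of the path in which the bonds change has an electronic energy at B3LYP-D3(BJ)/def2-SVP in the gas phase of 5.1 kcal/mol above the minimum at the reactant end of the path, with 1.50 Å for C3-N2 (bond order 0.85), 1.75 Å for C3-C7 (0.34), 2.60 Å for N2-O5 (0.00), 2.50 Å for C9-O4 (0.02).

The path goes on beyond the point at 76% of that stretch: the energy there is still 49.0 kcal/mol above the minimum at the product end of the path. The step as a whole has a reaction energy of -43.9 kcal/mol between the minima at the two ends of the path, in electronic energy at B3LYP-D3(BJ)/def2-SVP in the gas phase.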